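Start with what sits where in `C[S:8]CC1OCCO1.C1C[CH:7]([Br:6])C1>>C[S@@+:8](CC1OCCO1)[CH:7]1CCC1.[Br-:6]`. S8 carries a methyl group and a methylene group, and that methylene leads on to a dioxolane ring. C7 carries Br6 and one hydrogen, and it belongs to the ring of the other partner. That ring is a cyclobutane, four carbons in all. Two things must happen at the bench chemist's arrow: S8-C7 forms and C7-Br6 breaks. On the right of the arrow S8 holds three carbons and a positive charge, and Br6 stands alone as bromide.

The step drawn here, read from left to right, is a bimolecular alkylation of a sulfide by an alkyl halide to a sulfonium salt.

From the structures alone, sulfur would come in from the side opposite the bromine. The forecaster reasoned that a secondary carbon in a four-membered ring was a poor partner for that kind of attack. The ring angle at C7 would be forced further from its preferred value, and that should raise the barrier. The carbon-bromine bond was expected to stretch readily, so bromide departure should run ahead of the arrival of sulfur. The forecaster judged that the charged products would lie above the neutral complex, so the transition state should come late. The path should run in one stage, with no intermediate along the way.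

Now for the calculation. Barriers are counted from the complex of the two partners; unless something else is named they are given in electronic energy, in a conductor-like polarizable continuum model of acetonitrile, at B3LYP-D3(BJ)/ma-def2-SVP (with p functions on hydrogen); the geometries were optimised in that medium too. Bond orders are Wiberg bond orders in the IAO basis.

Take the two changing bonds at C7, S8-C7 and C7-Br6: at 24% of the stretch of the path in which the bonds change the electronic energy at B3LYP-D3(BJ)/ma-def2-SVP (with p functions on hydrogen) in a conductor-like polarizable continuum model of acetonitrile is 14.4 kcal/mol above the complex of the two partners, with S8-C7 at 2.97 Å (bond order 0.07), C7-Br6 at 2.43 Å (0.66).

Where does the transition state lie? The transition state comes at 51% of the stretch of the path in which the bonds change. The blind forecast that the transition state would be late does not hold: judged by how far the bond changes have come at the transition state, 49% on average (under 40% early, over 60% late), the transition state is central; the per cent of the stretch says where it lies on the way, which is another measure.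

The climb to it comes out as a barrier of 24.9 kcal/mol in electronic energy above the complex of the two partners at ωB97M-V/def2-TZVP//B3LYP-D3(BJ)/ma-def2-SVP (with p functions on hydrogen) in a conductor-like polarizable continuum model of acetonitrile. The path's own figure is a barrier of 19.9 kcal/mol in electronic energy above the complex of the two partners at B3LYP-D3(BJ)/ma-def2-SVP (with p functions on hydrogen) in a conductor-like polarizable continuum model of acetonitrile. The blind forecast of 25.0 kcal/mol for the barrier in electronic energy above the complex of the two partners at B3LYP-D3(BJ)/ma-def2-SVP (with p functions on hydrogen) in a conductor-like polarizable continuum model of acetonitrile was 5.1 kcal/mol too high.

Do S8-C7 and C7-Br6 change together or one after the other? C7-Br6 is half changed at 40% of the stretch of the path in which the bonds change; S8-C7 is half changed at 64% of that stretch. The blind forecast that C7-Br6 would change before S8-C7 along the path has the numbers leaning in its favour: they put C7-Br6 ahead, though not by enough on every measure for a firm call.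

As for the shape of the whole profile, the forecast that the path would run in one stage holds: the path runs in one stage.

Look again at S8 and Br6 on either side of C7: at 99% of the stretch of the path in which the bonds change the electronic energy at B3LYP-D3(BJ)/ma-def2-SVP (with p functions on hydrogen) in a conductor-like polarizable continuum model of acetonitrile is 2.9 kcal/mol above the complex of the two partners, with S8-C7 at 2.01 Å (bond order 0.85), C7-Br6 at 3.25 Å (0.02).

The point at 99% of that stretch is not the path's end: its energy stands 9.1 kcal/mol above the minimum at the product end of the path. The step comes out with a -6.2 kcal/mol reaction energy in electronic energy between the minima at the two ends of the path at B3LYP-D3(BJ)/ma-def2-SVP (with p functions on hydrogen) in a conductor-like polarizable continuum model of acetonitrile. The blind forecast that the charged products would lie above the neutral complex does not hold at this level.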